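What does the step `CC[C:8]1=[CH:3][CH2:4][S:6](=O)(=O)[CH2:2][CH:1]=[C:9]1C>>CC/[C:8]([CH:3]=[CH2:4])=[C:9](\C)[CH:1]=[CH2:2].O=[S:6]=O` do to its bonds, and how high is its barrier?

No bond has to be made between atoms that start apart; C4-S6 and C2-S6 have to break. The step drawn here, read from left to right, is a cheletropic loss of sulfur dioxide from a 2,7-dihydrothiepine 1,1-dioxide to a hexa-1,3,5-triene whose middle double bond is cis along the chain. In the triene that forms, the chain runs cis through the middle double bond, so the two other groups on that bond, one of them a methyl group, stand cis to each other; whether the bond is labelled E or Z depends only on the priority ranks of its groups.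

The reactant is a seven-membered ring closed through S6, which carries two oxygen atoms, each doubly bonded to it. The ring neighbours of S6 are the methylene carbons C2 and C4. C2 is joined to C1, which bears one hydrogen and is double-bonded to C9. C9 carries a methyl group and is singly bonded to C8. C8 carries an ethyl group and is double-bonded to C3, which bears one hydrogen and is joined to C4. S6 leaves with its two oxygen atoms, and the ring is gone. C4-C3, C8-C9 and C1-C2 each rise to a double bond, while C3-C8 and C9-C1 each drop to a single bond. C2 and C4 are now terminal methylene carbons.

Geometries from B3LYP-D3(BJ)/def2-SVP; on them electronic energies in the gas phase, barriers from the reactant at its lowest located minimum. This step's barrier reads 23.7 kcal/mol at B3LYP-D3(BJ)/def2-SVP and 28.6 kcal/mol at B3LYP-D3(BJ)/def2-TZVP, a move by +4.9 kcal/mol. Computed alike, 137 steps of its class show a median move of +4.9 kcal/mol; the middle eight tenths reach from +4.3 kcal/mol to +5.3 kcal/mol: this step lies inside that span. Take the barrier at B3LYP-D3(BJ)/def2-SVP of a next step computed alike and add the median of its class; the barrier at B3LYP-D3(BJ)/def2-TZVP should lie within 0.6 kcal/mol of that: the sum lay that near in eight of ten or more of the steps counted. Taken as it is, this step's barrier at B3LYP-D3(BJ)/def2-SVP misses the one at B3LYP-D3(BJ)/def2-TZVP by 4.9 kcal/mol; the sum with the median is 28.6 kcal/mol, 0.0 kcal/mol the distance left: within the allowance. This step belongs to the 137 steps counted. With the geometries unchanged, a better level, ωB97M-V/def2-TZVP, gives this step a barrier of 40.8 kcal/mol.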